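`[Pd+:1]<-1(<-[P:6](C)(C)C)(<-[P:4](C)(C)C)(<-[CH:3](=[CH2:2]1)C#N)[c:5]1cccc([C@]2(OC(c3cc(Cl)ccc3)=NO2)CC)c1`

We begin on the metal: around Pd1 we find P4 and P6, the aryl carbon C5, and the alkene carbons C3 and C2, with a nitrile group on C3. Here is the step on the board: `[Pd+:1]<-1(<-[P:6](C)(C)C)(<-[P:4](C)(C)C)(<-[CH:3](=[CH2:2]1)C#N)[c:5]1cccc([C@]2(OC(c3cc(Cl)ccc3)=NO2)CC)c1>>[Pd+:1]1(<-[P:6](C)(C)C)(<-[P:4](C)(C)C)<-[c:5]2([CH2:2][C@H:3]1C#N)cc([C@@]1(CC)OC(=NO1)c1cccc(Cl)c1)ccc2`. The drawing shows an insertion of an alkene into a bond between cationic palladium and an aryl carbon. At the start Pd1 holds two trimethylphosphine ligands. A neural network potential named OrbMol v2 produced the energies and coordinates. In the drawing C5-C2 forms while Pd1-C2 breaks and Pd1-C5 loosens; C3-C2 drops from a double to a single bond, and Pd1-C3 goes from a dative to a single bond. Further out, the aryl ring carries, meta to C5, a five-membered dioxazole ring. The saturated carbon of that ring holds an ethyl group, and its other carbon holds a meta-chlorophenyl ring.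

Now we put our questions on the board. Which atoms stand across the metal from each phosphorus, and do we have other ligand arrangements to consider? How does the alkene sit at the start? What charge does the whole complex carry, and does any partner ion accompany it? At the start C5 stands across Pd1 from P4, at the end C3 from P6; rearranged forms were left out. The alkene starts in the plane of the other ligands, so no turn from an upright form is in the barrier. The system bears one positive charge overall, with no counterion.

Next we follow the shape along the path, taking the carbon-carbon bond being made first. C5-C2 is 2.58 Å at the start, 2.08 Å at the saddle and 1.51 Å at the end. We then look at the aryl carbon on the metal. Pd1-C5 passes from 2.06 Å at the start to 2.14 Å at the saddle point. C5 stays on Pd1 at the end in a looser hold, drawn as an arrow. Now we turn to the alkene end that leaves the metal. At the transition state Pd1-C2 is 2.33 Å; it is 2.38 Å at the start and 2.73 Å at the end. We stay with the alkene carbons for our next pair of readings. At the transition state C3-C2 stands at 1.42 Å; it is 1.36 Å at the start and 1.53 Å at the end. At the transition state Pd1-C3 is 2.15 Å, at the end 2.09 Å. Finally we check the phosphines. At the start Pd1-P4 is 2.42 Å, at the saddle point 2.34 Å, at the end 2.26 Å. OrbMol v2 aims to copy ωB97M-V/def2-TZVPD, and a small network trained at that level on like steps corrected its electronic energies. At the saddle point Pd1-P6 measures 2.33 Å; it is 2.30 Å at the start and 2.39 Å at the end. Numbers mean gas-phase electronic energy, measured from the starting minimum. We write down a 3.8 kcal/mol barrier. The barrier rests on one initial conformer. The second minimum sits 28.2 kcal/mol below the first. The earlier and later steps of the cycle were not calculated.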